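`C[C:5]#[C:7]C.Fc1c(F)c(F)c([S:1][OH:4])c(F)c1F>>C/[CH:5]=[C:7](\C)[S@:1](c1c(F)c(F)c(F)c(F)c1F)=[O:4]`

`C[C:5]#[C:7]C.C[Si](C)(C)C[S:1][OH:4]>>C[Si](C)(C)C[S@:1](/[C:7](C)=[CH:5]/C)=[O:4]`

Taken from left to right as drawn, each of the two reactions is a syn addition of a sulfenic acid to an alkyne over five centres, giving the vinyl sulfoxide.

Both the pentafluorophenyl member and the (trimethylsilyl)methyl member start from the same alkyne, with a methyl group on C5 and a methyl group on C7. The second molecule on the left-hand side is in each case a sulfenic acid, in which S1 carries O4 and O4 carries H4. In the pentafluorophenyl member, S1 is bonded to one carbon of a benzene ring, and each of the other five ring carbons bears a fluorine atom. In the (trimethylsilyl)methyl member, S1 is bonded to a methylene carbon, and that carbon is bonded to a silicon atom bearing three methyl groups. The right-hand side of each reaction is a single molecule, the vinyl sulfoxide, which holds every atom of the left-hand side. It has two bonds that the left-hand side lacks: C5-H4 and C7-S1. The bond O4-H4 is gone. C5-C7, drawn as a triple bond on the left-hand side, is drawn as a double bond on the right-hand side, and S1-O4 goes from a single to a double bond. The one group changed from one member to the other is the group on S1. On both sides of each reaction it stands directly on S1, an atom whose bonds change. The fluorine atoms of the ring and the silicon atom sit further off.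

The reaction energies compared are electronic ones, from the single level B3LYP-D3(BJ)/def2-SVP; reactants and products keep their gas-phase structures, and the solvent model is applied to these in a single-point calculation; right-hand side less left-hand side, taken between the separate, relaxed molecules of the two sides: that is either member's reaction energy; lower means further towards the negative; at 1.0 kcal/mol or less apart, two reaction energies are too close to call.

In the gas phase the pentafluorophenyl member shows a reaction energy of -19.3 kcal/mol, the (trimethylsilyl)methyl member one of -24.9 kcal/mol; the difference comes to 5.6 kcal/mol, and the lower value belongs to the (trimethylsilyl)methyl member.

In a conductor-like polarizable continuum model of acetonitrile the reaction energy of the pentafluorophenyl member is -19.2 kcal/mol and that of the (trimethylsilyl)methyl member -24.0 kcal/mol; the (trimethylsilyl)methyl member's reaction energy is the lower of the two, by 4.8 kcal/mol.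

The difference, the (trimethylsilyl)methyl member's reaction energy less the pentafluorophenyl member's, is itself a reaction energy: that of a formal exchange, the (trimethylsilyl)methyl member's reaction run forwards and the pentafluorophenyl member's run backwards.

From the gas phase to the conductor-like model of acetonitrile, +0.1 kcal/mol is the shift of the pentafluorophenyl member's reaction energy and +0.9 kcal/mol that of the (trimethylsilyl)methyl member's: the difference goes from -5.6 kcal/mol to -4.8 kcal/mol, a change of 0.8 kcal/mol.

The count for this class covers 279 pairs built from 200 reactions: one reaction energy shifts by 0.9 kcal/mol and a pair's difference by 0.5 kcal/mol (median sizes); in eight pairs out of ten the difference changes by 1.0 kcal/mol at most; ranking is possible in the gas phase for 191 pairs: in the conductor-like model of acetonitrile the ranking comes out the same in 176, opposite in none, too close to call in 15; this pair is one of the pairs counted for the class.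

If a further pair from the class is to be judged, carry the difference in the gas phase over unchanged; eight times out of ten the difference in the conductor-like model of acetonitrile lies within 1.0 kcal/mol of that; the ranking is kept in 176 of 191 ranked pairs; a difference changes by 0.5 kcal/mol in the median, a reaction energy on its own shifts by 0.9 kcal/mol: more, though not twice as much; agreement between the two settings is counted; the accuracy of the continuum model is a separate matter.

Carried over unchanged, this pair's difference would be off by 0.8 kcal/mol, within the 1.0 kcal/mol allowed; in the gas phase as in the conductor-like model of acetonitrile, the lower reaction energy belongs to the (trimethylsilyl)methyl member.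

How often such an estimate holds was counted on some computed cases of the class; for further cases it may hold less often.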